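`C[C:4](C)=[S+:8][O-:1].COC(=O)[C:2](SC)=[CH2:5]`

Two methyl groups sit on C4 of `C[C:4](C)=[S+:8][O-:1]`, C4 is joined by a double bond to S8, and S8 carries O1, with a positive formal charge on S8 and a negative one on O1. The alkene `COC(=O)[C:2](SC)=[CH2:5]` has an unsubstituted methylene end, C5, and a second end, C2, that carries both a methyl ester group and a methylthio group. The reaction as drawn is `C[C:4](C)=[S+:8][O-:1].COC(=O)[C:2](SC)=[CH2:5]>>COC(=O)[C@@:2]1(SC)[O:1][S:8][C:4](C)(C)[CH2:5]1`. The three-atom chain C4, S8, O1 has two ends, and so does the double bond between C5 and C2. The drawing joins end to end: C5, the methylene carbon, goes to C4, the carbon with the two methyl groups, and C2, the carbon with the ester and methylthio groups, goes to O1. Two bonds form in the same step, C4-C5 and O1-C2. C4-S8 drops to a single bond, and C5-C2 drops to a single bond. S8-O1 is drawn as a single bond on both sides, and the two formal charges of the drawn reactant are absent from the product. The product is a ring of five atoms, running C2, O1, S8, C4, C5 and back to C2, with S8 now held between O1 and C4. The two methyl groups stay on C4, the ester and methylthio groups stay on C2 outside the ring, and the bonds to these groups are untouched as drawn. C2 now bears four different substituents, and the product is drawn as one configuration at that centre. At the saddle point the reacting atoms form a ring of five atoms, in an endo arrangement, with the ester carbonyl group s-cis to the reacting C5-C2 double bond.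

No structure was relaxed in a solvent: each number there rests on single points at the gas-phase geometries and is set against the gas phase; energies are electronic, at B3LYP-D3(BJ)/def2-SVP, the barrier counted from the complex of the two partners; 0.5 kcal/mol or less counts as about the same. For this ring closure the calculation gives a barrier of 12.9 kcal/mol in the gas phase. For acetonitrile, the conductor-like model raises the barrier by 0.2 kcal/mol; SMD lowers it by 0.2 kcal/mol: both count as about the same as in the gas phase. For toluene, the conductor-like model raises the barrier by 0.1 kcal/mol; SMD lowers it by 0.2 kcal/mol: both count as about the same as in the gas phase. Acetonitrile and toluene leave the barrier about where the other does, 0.1 kcal/mol apart, both in the conductor-like model. By charge is meant the IAO charge. The labelled atoms are O1, S8 and C4 of the three-atom chain and C2 and C5 of the alkene, and at them C4-C5 and O1-C2 form and C4-S8 and C5-C2 drop to single bonds. At the transition state the labelled atoms bear 0.30 e less charge, signs aside, than at the reactant end of the path. In every 100 steps computed alike whose labelled atoms bear over 0.10 e less charge, signs aside, at the transition state, acetonitrile in the conductor-like model lowers the barrier in 31, raises it in 33 and leaves it about the same in 36: this step belongs to the 36 with about the same barrier; in SMD acetonitrile leaves this step's barrier about the same. On the same geometries the more reliable ωB97M-V/def2-TZVP gives this step a gas-phase barrier of 21.0 kcal/mol.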